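Start with the groups, and keep this reaction in front of you: `CC(C)[C:6](C)=[C:7]=O.CCC[CH:3]=[O:9]>>CCC[C@H:3]1[C@@:6](C)(C(C)C)[C:7](=O)[O:9]1`. On the left stands a ketene. C6 carries a methyl group and an isopropyl group, and it is double-bonded to C7. And C7? It carries no group at all: its two double bonds go to C6 and to an oxygen atom without a label. Beside it you have butanal, the aldehyde. C3 carries a propyl chain and one hydrogen, and it is double-bonded to O9. So each partner brings one double bond to the step, C6-C7 from the ketene and C3-O9 from the aldehyde.

Now look at the right-hand side. The product holds a four-membered ring, and one of its ring members is an oxygen. Which atoms are they? Walk round it: C3 is bonded to C6, C6 to C7, C7 to O9, and O9 to C3. What has to change to get there? C6-C3 forms, joining the substituted ketene carbon to the aldehyde carbon. C7-O9 forms, joining the central ketene carbon to the aldehyde oxygen. C6-C7 drops to a single bond, and C3-O9 drops to a single bond. What stays? The unlabelled oxygen keeps its double bond to C7, so C7 ends as the carbonyl carbon of a cyclic ester. Look at the substitution too. C6 now has four carbon neighbours: the methyl group, the isopropyl group, C3 and C7. C3 has the propyl chain, a hydrogen, C6 and O9. Both are stereocentres, and the product is drawn as one stereoisomer.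

How high is the pass between these two ends? One saddle point separates the partners from the product.

Energies are electronic, at B3LYP-D3(BJ)/def2-SVP; the barrier is counted from the complex of the two partners; each number in a solvent rests on single points at the gas-phase geometries and is set against the gas phase; 0.5 kcal/mol or less counts as about the same.

The calculation gives this step a barrier of 28.1 kcal/mol in the gas phase.

The methyl and isopropyl groups on C6 and the propyl chain on C3 ride along unchanged through this step.

The conductor-like model lowers the barrier by 0.9 kcal/mol in acetonitrile and lowers it by 0.5 kcal/mol in toluene: the second counts as about the same as in the gas phase.

SMD lowers the barrier by 1.0 kcal/mol in acetonitrile and lowers it by 0.4 kcal/mol in toluene: the second counts as about the same as in the gas phase.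

Which of the two continuum models is used, the conductor-like one or SMD, moves the barrier by no more than 0.5 kcal/mol for either solvent.

By charge is meant the IAO charge.

The labelled atoms are, as drawn, C6 and C7 of the ketene and C3 and O9 of the aldehyde: C6-C3 and C7-O9 form, and C6-C7 and C3-O9 each drop to a single bond.

The labelled atoms bear about as much charge, whatever its sign, at the transition state as at the reactant end of the path.

In every 100 steps computed alike whose labelled atoms bear about as much charge, signs aside, at the transition state, acetonitrile in the conductor-like model lowers the barrier in 51, raises it in 16 and leaves it about the same in 33: this step belongs to the 51 with the lower barrier; in SMD acetonitrile lowers this step's barrier.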